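Start at the reactant end of the path, where every bond stands as drawn. The reaction you have in front of you is `CC[C@@H:6](C)[CH2:2][N+:8](C)(C)[CH2-:5]>>C[N:8](C)[CH3:5].CC[C:6](C)=[CH2:2]`.

Take the left side atom by atom. N8 carries the positive charge and holds four carbons: two methyl groups, C2 and C5. C5 is a methylene end with the negative charge on it, so the two charges stand on neighbouring atoms. C2 is joined to C6, and C6 carries H6, a methyl group and an ethyl group. On the right side you see two molecules, the amine `CN(C)C` and the alkene `C=C(C)CC`.

As drawn, from left to right, this step is an alpha',beta elimination of a free ammonium ylide over five centres, the ylide carbon taking the beta hydrogen, giving an alkene and a tertiary amine.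

Now read the changes off the drawing. H6 has to leave C6 for C5, so H6-C5 forms and H6-C6 breaks. C2-N8 breaks as well, and the amine parts from the carbon chain. C6-C2 rises to a double bond. In the amine, C5 with the former H6 on it is a methyl group on N8. That makes three bonds to watch as you walk along the path.

You need two conventions for the walk. Unless something else is named, an energy here is an electronic energy at B3LYP-D3(BJ)/def2-SVP in the gas phase and a barrier is counted from the minimum at the reactant end of the path. Bond orders are Wiberg bond orders in the IAO basis.

Where does the transition state lie? The transition state comes at 21% of the stretch of the path in which the bonds change. At that place, look at H6 with its two carbons, C5 and C6, and at C2-N8. The point at 21% of the stretch of the path in which the bonds change has an electronic energy at B3LYP-D3(BJ)/def2-SVP in the gas phase of 4.8 kcal/mol above the minimum at the reactant end of the path, with 2.20 Å for H6-C5 (bond order 0.08), 1.12 Å for H6-C6 (0.85), 1.91 Å for C2-N8 (0.56).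

How high is the barrier? The calculation gives a barrier that comes to 4.8 kcal/mol above the minimum at the reactant end of the path, in electronic energy at B3LYP-D3(BJ)/def2-SVP in the gas phase. Right beside it stands the other computed figure, a barrier that comes to 13.4 kcal/mol above the minimum at the reactant end of the path, in electronic energy at ωB97M-V/def2-TZVP//B3LYP-D3(BJ)/def2-SVP in the gas phase.

How far have the bonds come at the transition state? The three forming and breaking bonds have made 17% of their change in bond order at the transition state, on average: by that measure (under 40% early, over 60% late) it is early; where it lies on the way, in per cent of the stretch, is another measure. Which of the three has moved furthest there? At the transition state, C2-N8 is further along than H6-C5, and at the transition state, C2-N8 is further along than H6-C6. And H6, with its two bonds? H6-C6 and H6-C5 are about equally far along at the transition state.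

Do the bonds change together or one after the other? Along the path C2-N8 changes before H6-C5, and along the path C2-N8 changes before H6-C6. What about the two bonds to H6? Along the path H6-C6 and H6-C5 change together. Along the path the bonds change in one stage. Where along the stretch does each bond reach its midpoint? C2-N8 is half changed at 32% of the stretch of the path in which the bonds change. H6-C5 is half changed at 67% of that stretch, and H6-C6 is half changed at 67% of that stretch.

Turn once more to H6 with C5 and C6, and to C2-N8. The point at 97% of the stretch of the path in which the bonds change has an electronic energy at B3LYP-D3(BJ)/def2-SVP in the gas phase of 30.1 kcal/mol below the minimum at the reactant end of the path, with 1.11 Å for H6-C5 (bond order 0.91), 2.14 Å for H6-C6 (0.03), 2.40 Å for C2-N8 (0.08). At 97% of that stretch the path is not yet at its end: the energy there lies 20.1 kcal/mol above the minimum at the product end of the path. The calculation finds a reaction energy that comes to -50.2 kcal/mol between the minima at the two ends of the path, in electronic energy at B3LYP-D3(BJ)/def2-SVP in the gas phase.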